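The forecaster could see the two reactants, `C[C:9](C)=[C:2](N)O` and `C=[CH:7][O:4]C`, and the single product, `C=[CH:7][C:9](C)(C)[C:2](N)(O)[O:4]C`. It was also told which bonds change. It could see no geometry of the saddle point and no energy. As drawn, C7-C9 forms and O4-C2 forms, while C7-O4 breaks. C2-C9, drawn double in the reactant, drops to a single bond in the product. The reacting atoms C7, C9, C2 and O4 make up a ring of four atoms at the transition state. In the product the vinyl group stands on C9, which also carries two methyl groups. The methoxy oxygen O4 stands on C2, next to the amino and hydroxy groups.

The forecaster reasoned that a four-membered arrangement of this kind would be unfavourable in orbital terms. It also reasoned that a strong bond from a vinylic carbon to oxygen would have to be given up. The forecaster thought that polarity would help somewhat, with C9 expected to act as the nucleophilic carbon of an alkene carrying two donor groups. C2 was expected to become a stabilised, cation-like centre that would accept the methoxy oxygen readily. Against this, the forecaster judged C7 to be a poor electrophile. On balance a high barrier was expected. For the geometry, the forecaster expected the bond from C9 to C7 to be the more developed of the two new bonds. It reasoned that the stabilised C2 would have no need of an early bond to O4, so that this contact should remain the longer one. The forecaster pictured both forming bonds as partly developed and the breaking bond as stretched. With a reaction energy that it thought would be moderate, it judged that the transition state would be central.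

Bond orders (Wiberg, IAO basis) and IAO charges are ours, at B3LYP-D3(BJ)/def2-SVP on the geometries of the RGD1 data set. The saddle point and the energies are that set's own: electronic energies at B3LYP-D3/TZVP in the gas phase, each side as the set optimised it, each molecule on its own. The set assigned the saddle point to this reaction with a trained classifier, and it reports no path followed from it at a DFT level.

The optimised saddle point shows a C7-C9 distance of 1.60 Å at the transition state. On this carbon-carbon contact, the forecast of 1.90 Å for C7-C9 is 0.30 Å longer than the calculated value. The other new bond appears as an O4-C2 distance of 2.31 Å. The forecast of 2.10 Å for O4-C2 is 0.21 Å shorter than the calculated value. The breaking bond is found with a C7-O4 distance of 1.66 Å.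

The bond orders describe the same picture in another measure. For the two new bonds, the bond order of C7-C9 at the transition state, 0.85, is larger than that of O4-C2, 0.13. The remaining two ring bonds appear as C7-O4 with a bond order of 0.60 at the transition state and C2-C9 with a bond order of 1.02. Expressed as shares of each bond's change, C7-C9 has made 86% of its change in bond order, and O4-C2 has made 13% of its change in bond order. For the breaking bond, C7-O4 has made 45% of its change in bond order. Over the set, the three forming and breaking bonds have made 48% of their change in bond order on average. As to where the saddle point stands between the two sides, the blind forecast that the transition state would be central holds: the saddle point is central.

The energies come next. The step has a reaction energy that comes to -17.4 kcal/mol. The way back meets a reverse barrier above the product that comes to 60.9 kcal/mol. In the forward direction the calculation finds a barrier above the separate reactants that comes to 43.5 kcal/mol. Regarding this height, the blind forecast of 70.0 kcal/mol for the barrier lies 26.5 kcal/mol over the calculated value.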